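I read a result like this the way I read a reaction scheme: left side, right side, then what has to move. The whole change is `C1CC[S:7]CC1.CC[C@@H:3](C)[Br:6]>>CC[C@H:3](C)[S+:7]1CCCCC1.[Br-:6]`. As drawn, from left to right, this step is a bimolecular alkylation of a sulfide by an alkyl halide to a sulfonium salt.

Start at the reactant end of the path, with every bond as drawn. On the left stand `C1CC[S:7]CC1` and `CC[C@@H:3](C)[Br:6]`. The first is a saturated ring of six atoms, five carbons and one sulfur. The second is a chain of four carbons with a bromine on its second carbon. In the ring, S7 is bonded to two methylene carbons and carries no charge. C3 holds Br6, a hydrogen, a methyl group and an ethyl group, and it is drawn as a stereocentre on both sides of the arrow.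

On the right stands `CC[C@H:3](C)[S+:7]1CCCCC1`, where S7 has three carbons on it and a formal positive charge, beside the free bromide `[Br-:6]`. The charges balance: neutral on the left, one plus and one minus on the right. C3 is the carbon that changes partner, and its hydrogen, methyl and ethyl stay on it in the drawing. S7-C3 forms and C3-Br6 breaks, and those are the only bonds that change.

To follow them along the path, I need two conventions. Unless something else is named, an energy here is an electronic energy at B3LYP-D3(BJ)/ma-def2-SVP (with p functions on hydrogen) in a conductor-like polarizable continuum model of acetonitrile, and a barrier is counted from the complex of the two partners; the geometries were optimised in that medium too. The bond orders are of Wiberg's kind, in the IAO basis.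

The atoms to watch are S7, C3 and Br6. At 4% of the stretch of the path in which the bonds change the electronic energy at B3LYP-D3(BJ)/ma-def2-SVP (with p functions on hydrogen) in a conductor-like polarizable continuum model of acetonitrile is 6.1 kcal/mol above the complex of the two partners, with S7-C3 at 3.20 Å (bond order 0.02), C3-Br6 at 2.24 Å (0.79).

Where does the transition state lie? The transition state lies at 47% of the stretch of the path in which the bonds change.

How high does it stand? The calculation puts it at a 15.1 kcal/mol barrier in electronic energy above the complex of the two partners at B3LYP-D3(BJ)/ma-def2-SVP (with p functions on hydrogen) in a conductor-like polarizable continuum model of acetonitrile. Beside it stands a 21.7 kcal/mol barrier in electronic energy above the complex of the two partners at ωB97M-V/def2-TZVP//B3LYP-D3(BJ)/ma-def2-SVP (with p functions on hydrogen) in a conductor-like polarizable continuum model of acetonitrile.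

How far have the bonds moved at that saddle point? The two forming and breaking bonds have made 47% of their change in bond order at the transition state, on average: by that measure (under 40% early, over 60% late) it is central; where it lies on the way, in per cent of the stretch, is another measure.

Which of the two bonds has moved further there? C3-Br6 is further along than S7-C3 at the transition state.

Do the two bonds change together, or one after the other? Along the path C3-Br6 changes before S7-C3.

Where does each bond reach its midpoint? C3-Br6 is half changed at 37% of the stretch of the path in which the bonds change, and S7-C3 is half changed at 63% of that stretch. Along the path the bonds change in one stage.

Back to S7-C3 and C3-Br6 for one more look at their lengths. At 97% of the stretch of the path in which the bonds change the electronic energy at B3LYP-D3(BJ)/ma-def2-SVP (with p functions on hydrogen) in a conductor-like polarizable continuum model of acetonitrile is 1.4 kcal/mol above the complex of the two partners, with S7-C3 at 2.08 Å (bond order 0.81), C3-Br6 at 3.24 Å (0.03).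

The point at 97% of that stretch is not the path's end: its energy stands 9.5 kcal/mol above the minimum at the product end of the path. Overall the calculation gives a reaction energy of -8.1 kcal/mol in electronic energy between the minima at the two ends of the path at B3LYP-D3(BJ)/ma-def2-SVP (with p functions on hydrogen) in a conductor-like polarizable continuum model of acetonitrile.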